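Which bonds between the labelled atoms have to be made and broken in `C[C:2]#[N+:6][N-:1]/[CH:4]=[N:8]/C(F)(F)F>>C[c:2]1[n:6][n:1][cH:4][n:8]1C(F)(F)F`?

The step drawn here, read from left to right, is a ring closure of an N-imidoyl nitrile imine to a 4H-1,2,4-triazole.

One bond has to be made, C2-N8, and the drawing has none that breaks. The other changes are changes of order in bonds that stay in place.

What does the reactant hold at these atoms? The reactant `C[C:2]#[N+:6][N-:1]/[CH:4]=[N:8]/C(F)(F)F` is an open chain. Its nitrile imine unit is C2, N6 and N1; its imidoyl unit, on N1, is C4 and N8. C2 carries a methyl group and a triple bond to N6. N6 bears a formal positive charge, and N1 a formal negative charge. C4 carries one hydrogen and a double bond to N8, and N8 carries the trifluoromethyl group.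

Which orders change in the drawing? C2-N6 drops from a triple to a double bond. C4-N8 drops to a single bond. N1-C4 rises to a double bond.

What is new in the product? The product `C[c:2]1[n:6][n:1][cH:4][n:8]1C(F)(F)F` holds a five-membered ring, closed by the new bond C2-N8, and it bears no formal charges. C2 keeps its methyl group as a ring atom, and N8 now has three single bonds, to C2, to C4 and to the trifluoromethyl group.

The two barriers told here count from the reactant at its lowest located minimum; in this class one molecule passes through the saddle point; all at B3LYP-D3(BJ)/def2-SVP in the gas phase, the geometries and harmonic frequencies too. A barrier with zero-point energy is the electronic barrier plus the change in the energy that vibrations retain at absolute zero. In electronic energy the barrier is 6.9 kcal/mol, with zero-point energy 6.2 kcal/mol: this step's correction comes to -0.7 kcal/mol. Over 33 counted steps of the class: a median correction of -0.5 kcal/mol, -0.7 kcal/mol to -0.4 kcal/mol for four in five; this step's correction lies at the lower end of that range. The rule to carry over: electronic barrier less 0.5 kcal/mol gives the barrier with zero-point energy, within 0.2 kcal/mol for at least four in five counted steps. Checked on this step itself: 6.4 kcal/mol from the rule, 6.2 kcal/mol from the calculation, a distance of 0.2 kcal/mol, inside the margin.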